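`C[N-:2][N+:5]#[C:9]C(F)(F)F.CN(C)C(=O)[C:6](C)=[CH2:8]`

Five atoms make up the ring in which the bonds change: N2, N5 and C9 from one partner, C6 and C8 from the other. The reaction as drawn is `C[N-:2][N+:5]#[C:9]C(F)(F)F.CN(C)C(=O)[C:6](C)=[CH2:8]>>CN(C)C(=O)[C@@:6]1(C)[C:9](C(F)(F)F)=[N:5][N:2](C)[CH2:8]1`.

The step drawn here, read from left to right, is a 1,3-dipolar cycloaddition of a nitrile imine to an alkene.

In the linear partner, N2 carries a methyl group and a formal negative charge. N5 carries a formal positive charge and is triply bonded to C9, and C9 bears the trifluoromethyl group. In the other partner, C6 bears a methyl group and the dimethylamide group, and it is doubly bonded to C8, a methylene end.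

Two bonds form, C9-C6 and N2-C8, and these close the ring. In the drawn ring, C6 is joined to C9, C9 to N5, N5 to N2, N2 to C8 and C8 back to C6. C6-C8 drops to a single bond. C9-N5 is drawn triple on the left of the arrow and double on the right. N2 and N5 stay joined on both sides. C6 becomes a ring atom that holds the methyl group and the dimethylamide group. At the transition state the carbonyl group on C6 is s-cis: its oxygen stands on the same side of its bond to C6 as the double bond C6-C8.

Here the level is B3LYP-D3(BJ)/def2-SVP in the gas phase, energies are told in electronic energy and a barrier is measured from the complex of the two partners, save where something else is named. The bond orders are of Wiberg's kind, in the IAO basis and the charges are IAO charges.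

How far apart do C9 and C6, and N2 and C8, stand as the stretch of changing bonds opens? Once 3% of the stretch of the path in which the bonds change lies behind, the electronic energy at B3LYP-D3(BJ)/def2-SVP in the gas phase has come to 9.6 kcal/mol above the complex of the two partners; C9-C6 measures 2.67 Å (bond order 0.05), N2-C8 measures 2.68 Å (0.06).

Where along that stretch does the transition state lie? 37% of the stretch of the path in which the bonds change lies before the transition state.

How high does the transition state stand? The calculation arrives at a 13.9 kcal/mol barrier at B3LYP-D3(BJ)/def2-SVP in the gas phase, in electronic energy, above the complex of the two partners. Beside it stands a 15.3 kcal/mol barrier at ωB97M-V/def2-TZVP//B3LYP-D3(BJ)/def2-SVP in the gas phase, in electronic energy, above the complex of the two partners.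

How far have the two forming bonds come at the transition state? At the transition state the two forming bonds stand, on average, at 25% of their change in bond order; under 40% counts as early and over 60% as late, so it is early; the per cent of the stretch measures something else, the place on the way.

The path has a single stage.

What do C9, C6, N2 and C8 show beyond the transition state? Once 50% of the stretch of the path in which the bonds change lies behind, the electronic energy at B3LYP-D3(BJ)/def2-SVP in the gas phase has come to 11.7 kcal/mol above the complex of the two partners; C9-C6 measures 2.23 Å (bond order 0.38), N2-C8 measures 2.12 Å (0.45).

The point at 50% of that stretch is not the path's end: its energy stands 66.1 kcal/mol above the minimum at the product end of the path. The calculation gives a -54.4 kcal/mol reaction energy at B3LYP-D3(BJ)/def2-SVP in the gas phase, in electronic energy, between the minima at the two ends of the path.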